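Bonds to make in `C[N+:3](=[CH2:8])[CH2-:7].FC(F)(F)C[C:2]#[CH:1]>>C[N:3]1[CH2:8][CH:1]=[C:2](CC(F)(F)F)[CH2:7]1`: C8-C1 and C7-C2 form, nothing breaks as drawn, C8-N3 drops to a single bond, and the triple bond C1-C2 becomes a double bond.

The left-hand molecule is a chain of three heavy atoms, C8, N3 and C7, with a methyl group on N3 as its one substituent. N3 carries the formal positive charge and is double-bonded to C8. C7 carries the formal negative charge and is single-bonded to N3. C8 and C7 are both plain methylene ends, each with two hydrogens.

The other molecule is a terminal alkyne. C1 is the terminal carbon and bears one hydrogen. C2 is the substituted carbon: it bears a methylene group, and that methylene carries a trifluoromethyl group. On this path the substituted carbon C2 meets C7, and the hydrogen-bearing carbon C1 meets C8.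

What is new in the product is a five-membered ring of N3, C8, C1, C2 and C7, in which both formal charges are gone and N3 is a neutral amine nitrogen.

This reaction's class has a card (a summary in numbers, counted over reactions of one class), which rests on 39 reactions of our own computing; each is, as drawn, a 1,3-dipolar cycloaddition of an azomethine ylide to an alkyne; all of them pair an azomethine ylide with a terminal alkyne; of each the card counts the path that bonds the substituted carbon of the alkyne to an unsubstituted carbon end of the dipole; their size: 7 to 11 non-hydrogen atoms in all. At ωB97M-V/def2-TZVP//B3LYP-D3(BJ)/def2-SVP in the gas phase, all energies are electronic; a barrier counts from the separated molecules. The card's barriers have a median of -0.1 kcal/mol; eight of ten lie between -2.4 kcal/mol and 1.9 kcal/mol. The card checks itself: one member is left out and estimated by the median of the rest, and so each in turn; the mean miss is 1.7 kcal/mol, and for 69% of the members the estimate comes within two kcal/mol. The card's estimate for this reaction, made without it, comes to -0.1 kcal/mol. For this reaction the calculation gives a barrier of -1.6 kcal/mol. The minus sign means that the saddle point lies below the separated molecules, which first bind to a complex. Among the card's barriers this one lies inside the span that holds eight of ten. At 1.5 kcal/mol too high, the estimate's miss is about as large as the card's mean error of 1.7 kcal/mol. The card tells the two forming bonds by their length: in each of its reactions the shorter one and the longer one; at the saddle point, eight of ten of the card's reactions show the shorter forming bond (C8-C1 here) at 2.39 Å to 2.53 Å; estimate 2.51 Å, calculation 2.55 Å; eight of ten of the card's reactions show the longer forming bond (C7-C2 here) at 2.51 Å to 2.66 Å; estimate 2.55 Å, calculation 2.57 Å.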